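`N#CC[N:6]=[N+:5]=[N-:7].CCO[CH:3]=[C:9](C)C`

Two bonds have to be made in this step, N6-C9 and N7-C3, and two drawn double bonds, N6-N5 and C9-C3, each drop to a single bond. The reaction as drawn reads `N#CC[N:6]=[N+:5]=[N-:7].CCO[CH:3]=[C:9](C)C>>CCO[C@H:3]1[N:7]=[N:5][N:6](CC#N)[C:9]1(C)C`. As drawn, from left to right, this step is a 1,3-dipolar cycloaddition of an azide to an alkene.

The azide `N#CC[N:6]=[N+:5]=[N-:7]` is a chain of three nitrogen atoms, N6, N5 and N7, with N5 in the middle carrying the formal positive charge and N7 at the terminus carrying the formal negative charge. N6 bears a methylene group, which in turn carries the cyano group. The alkene `CCO[CH:3]=[C:9](C)C` has its double bond between C3 and C9. C3 carries the ethoxy group and one hydrogen, and C9 carries two methyl groups. The two ends of the nitrogen chain meet the two ends of the double bond, so N6 is joined to C9 and N7 to C3. The product `CCO[C@H:3]1[N:7]=[N:5][N:6](CC#N)[C:9]1(C)C` holds a five-membered ring made of N7, N5, N6, C9 and C3. C9 is now a ring carbon with both methyl groups, C3 keeps the ethoxy group and its hydrogen, and N6 keeps the side chain with the cyano group. The formal charges of the azide are gone.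

Following these atoms along the path takes two conventions. Unless something else is named, barriers are counted from the complex of the two partners and given in electronic energy, in the gas phase, at B3LYP-D3(BJ)/def2-SVP. Throughout, by bond order is meant the Wiberg bond order in the IAO basis.

The distances to read are those between N6 and C9 and between N7 and C3. 2% of the way along the stretch of the path in which the bonds change, the electronic energy at B3LYP-D3(BJ)/def2-SVP in the gas phase lies 12.3 kcal/mol above the complex of the two partners; N6-C9 measures 2.55 Å (bond order 0.05), N7-C3 measures 2.59 Å (0.06).

Where does the transition state lie? The transition state comes at 39% of the stretch of the path in which the bonds change. How high does it stand? The calculation arrives at a barrier that comes to 20.2 kcal/mol in electronic energy above the complex of the two partners at B3LYP-D3(BJ)/def2-SVP in the gas phase. Beside it stands a barrier that comes to 25.9 kcal/mol in electronic energy above the complex of the two partners at ωB97M-V/def2-TZVP//B3LYP-D3(BJ)/def2-SVP in the gas phase. How far have the two forming bonds come at that point? At the transition state the two forming bonds stand, on average, at 33% of their change in bond order; under 40% counts as early and over 60% as late, so it is early; the per cent of the stretch measures something else, the place on the way. The path has a single stage.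

The two labels to read again are N6-C9 and N7-C3. 99% of the way along the stretch of the path in which the bonds change, the electronic energy at B3LYP-D3(BJ)/def2-SVP in the gas phase lies 14.7 kcal/mol below the complex of the two partners; N6-C9 measures 1.61 Å (bond order 0.86), N7-C3 measures 1.55 Å (0.92). The point at 99% of that stretch is not the path's end: its energy stands 8.1 kcal/mol above the minimum at the product end of the path. The step comes with a -22.8 kcal/mol reaction energy in electronic energy between the minima at the two ends of the path at B3LYP-D3(BJ)/def2-SVP in the gas phase.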